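In the reactant `[H]/N=[C:7](\[CH:5]=[CH:9]/C)[NH:2]C`, C7 is an amidine carbon: it carries an imine group with one hydrogen on its nitrogen, and it is bonded to N2, which bears a methyl group and a hydrogen. The remaining bond of C7 goes to C5, which has one hydrogen and is doubly bonded to C9, and C9 bears a methyl group and a hydrogen. The step leads to the product `[H]/N=[C:7]1\[CH-:5][C@H:9](C)[N@@H+:2]1C`. In this step a carbon-nitrogen bond forms and a carbon-carbon double bond becomes a single bond; the steps of its class, steps that start from one molecule, taken from a public data set and computed anew, all share this pattern of bonds between the same elements. The class takes in which changing bonds share an atom and leaves out all else in a structure; in size the members go up to 10 non-hydrogen atoms. The chain N2, C7, C5, C9 has N2 at one end and C9 at the other. In the step, N2-C9 forms and C5-C9 drops to a single bond. The new bond closes a ring of four atoms: N2, C7, C5 and C9. N2 now bears a formal positive charge, with bonds to C7, C9, its methyl group and a hydrogen. C5 now bears a formal negative charge and one hydrogen. C9 is a saturated carbon, bonded to N2, C5, a methyl group and a hydrogen, and it is drawn as a stereocentre, as is N2. C7 stands in the ring, with the imine group outside it. At the saddle point the reacting atoms form a ring of four atoms. Counted from the minimum at the reactant end of the path: electronic energies, gas phase, geometries from B3LYP-D3(BJ)/def2-SVP throughout. The barrier of this step: 62.7 kcal/mol at B3LYP/def2-SVP; 61.7 kcal/mol at B3LYP-D3(BJ)/def2-SVP; the move, -1.0 kcal/mol. Over 96 steps of the class, computed alike, that change has a median of -0.4 kcal/mol; its middle eight tenths run from -1.3 kcal/mol to +0.4 kcal/mol: this step lies inside that span. A small median move, -0.4 kcal/mol: the allowance is what to mind; what carries over to a next step computed alike is the barrier at B3LYP/def2-SVP plus the class's median, with an allowance of 0.9 kcal/mol, as an estimate of the barrier at B3LYP-D3(BJ)/def2-SVP: in the class itself that held for eight of ten or more of the steps. 1.0 kcal/mol is this step's miss with nothing added, 0.6 kcal/mol its miss with the median added (62.7 kcal/mol gives 62.3 kcal/mol, against 61.7 kcal/mol at B3LYP-D3(BJ)/def2-SVP); the second is within the allowance. The 96 steps counted include this step.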